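Notes to self, one step, structures before anything else: `C=C/[CH:6]=[N+:5](/C)[CH2-:8].C/[CH:3]=[CH:9]\CC#N>>C=C[C@H:6]1[N:5](C)[CH2:8][C@@H:3](C)[C@H:9]1CC#N`.

The forecaster's first thought on seeing this was that the ylide would be a rich donor and the alkene a weak partner for it. As drawn, from left to right, this step is a 1,3-dipolar cycloaddition of an azomethine ylide to an alkene. Partner A is `C=C/[CH:6]=[N+:5](\[CH2-:8])C`, which bears N5, C6 and C8, and partner B is `C/[CH:3]=[CH:9]\CC#N`, which bears C3 and C9.

Reading the drawing: C6 carries the vinyl group, C8 is a bare methylene end and N5 carries a methyl group. On the other molecule, C3 carries a methyl group and C9 carries a cyanomethyl group. C6-C9 forms and C8-C3 forms, which closes a five-membered ring containing N5. C6-N5 drops to a single bond, and C9-C3 drops to a single bond. This is the exo transition state.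

Now the forecast, the barrier to begin with. The forecaster reasoned that a saturated carbon would insulate the cyano group from the double bond. The cyano group was thought to be able to pull only inductively. The methyl group on C3 was thought to be a simple donor. The forecaster inferred a wider frontier gap than an alkene with a directly attached acceptor would offer. It concluded that the barrier should stand somewhere between the very low and the prohibitive. It reasoned that counting from the complex of the partners should add to the barrier.

For the lengths, the forecaster argued that C8 would carry more of the carbanionic character as the unsubstituted end, so its bond to C3 should be the shorter one at the saddle point. The vinyl group on C6 should spread the orbital coefficient at that end, and C6-C9 should stay the longer of the two. The forecaster concluded from those distances and that barrier that the transition state would be central.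

Now the calculation, with the geometry up front. The path has a single stage.

Take the C6 end of the new ring. The optimised structure has a C6-C9 distance of 2.63 Å at the transition state; the forecast of 2.35 Å for C6-C9 proved 0.28 Å too short.

The other end of the ring comes next, with a C8-C3 distance of 2.29 Å in the same structure; the forecast of 2.20 Å for C8-C3 proved 0.09 Å too short, which counts as a hit.

For scale, the finished ring carries a C6-C9 distance of 1.56 Å at the product end of the path and a C8-C3 distance of 1.56 Å.

How far along is the saddle point? By bond order is meant the Wiberg bond order in the IAO basis, by charge the IAO charge, at B3LYP-D3(BJ)/def2-SVP. The two new links stand at C6-C9 with a bond order of 0.21 at the transition state and C8-C3 with a bond order of 0.32. Around the ring, the same structure has C6-N5 with a bond order of 1.26, C9-C3 with a bond order of 1.59 and N5-C8 with a bond order of 1.31. In terms of progress, C6-C9 has made 20% of its change in bond order, and C8-C3 has made 30% of its change in bond order. On average the two forming bonds stand at 25% of their change in bond order. The blind forecast that the transition state would be central does not hold: the saddle point is early.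

What about the electrons? The frontier orbitals of partner A are the HOMO of partner A at -4.2 eV at B3LYP-D3(BJ)/def2-SVP and the LUMO of partner A at -0.9 eV at B3LYP-D3(BJ)/def2-SVP. Those of partner B are the HOMO of partner B at -7.4 eV at B3LYP-D3(BJ)/def2-SVP and the LUMO of partner B at -0.2 eV at B3LYP-D3(BJ)/def2-SVP. Across the pair, the gap from the HOMO of partner A to the LUMO of partner B at B3LYP-D3(BJ)/def2-SVP, 4.0 eV, is smaller than the gap from the HOMO of partner B to the LUMO of partner A at B3LYP-D3(BJ)/def2-SVP, 6.5 eV. As for charge flow, partner A has given up 0.13 e of charge at the transition state, and partner B has taken up 0.13 e of charge at the transition state.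

Energies are the remaining question. What follows is electronic energy at ωB97M-V/def2-TZVP on geometries from B3LYP-D3(BJ)/def2-SVP in the gas phase, with each barrier counted from the complex of the two partners, wherever nothing else is named.

Reshaping the partners comes at a price: the electronic distortion energy of partner A at B3LYP-D3(BJ)/def2-SVP in the gas phase, 7.4 kcal/mol, and that of partner B, 6.4 kcal/mol, are about the same. Against that price stands an electronic interaction energy of -17.0 kcal/mol between the two distorted partners at the transition state at B3LYP-D3(BJ)/def2-SVP in the gas phase.

For the step as a whole, the calculation has a -57.8 kcal/mol reaction energy between the minima at the two ends of the path, in electronic energy at ωB97M-V/def2-TZVP//B3LYP-D3(BJ)/def2-SVP in the gas phase.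

Last comes the climb itself. Level after level on the same structures (the saddle point and the minima on both sides, from B3LYP-D3(BJ)/def2-SVP), the barrier in electronic energy above the complex of the two partners in the gas phase reads 4.6 kcal/mol at B3LYP-D3(BJ)/def2-SVP, 6.4 kcal/mol at M06-2X/def2-TZVP, 3.2 kcal/mol at PBE0-D3(BJ)/def2-SVP, 4.7 kcal/mol at PBE0-D3(BJ)/def2-TZVP and 6.1 kcal/mol at ωB97M-V/def2-TZVP; the blind forecast of 17.0 kcal/mol for the barrier in electronic energy above the complex of the two partners at ωB97M-V/def2-TZVP//B3LYP-D3(BJ)/def2-SVP in the gas phase proved 10.9 kcal/mol too high.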